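Start with what the drawing puts on the reacting atoms: `C[C:8]#[N+:4][N-:7]/[CH:3]=[N:6]/C1OCCO1>>C[c:8]1[n:4][n:7][cH:3][n:6]1C1OCCO1`. C8 carries a methyl group and a triple bond to N4, which bears the formal positive charge. N7, next to N4, bears the formal negative charge and links on to C3. C3 carries one hydrogen and a double bond to N6. N6 carries the remaining substituent, a saturated five-membered ring with two oxygen atoms, attached through the carbon that lies between those oxygens.

The step drawn here, read from left to right, is a ring closure of an N-imidoyl nitrile imine to a 4H-1,2,4-triazole. C8-N6 forms, and this new bond closes the chain of C8, N4, N7, C3 and N6 into the ring of the product. In the same step C8-N4 drops to a double bond, C3-N6 drops to a single bond and N7-C3 rises to a double bond.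

None of this gives an energy. How high is the saddle point between these two structures? And how much of that figure depends on the level used? The saddle point and the minima on both sides were optimised at B3LYP-D3(BJ)/def2-SVP; every other level here is a single point on those structures. Unless something else is named, barriers are counted from the reactant at its lowest located minimum and given in electronic energy, in the gas phase, at B3LYP-D3(BJ)/def2-SVP. On that footing the calculation finds a barrier that comes to 5.4 kcal/mol above the reactant at its lowest located minimum, in electronic energy at B3LYP-D3(BJ)/def2-SVP in the gas phase.

What do the single points give? The first of them yields a barrier that comes to 5.9 kcal/mol above the reactant at its lowest located minimum, in electronic energy at B3LYP/6-31G(d)//B3LYP-D3(BJ)/def2-SVP in the gas phase. A change of basis set alone brings a barrier that comes to 6.7 kcal/mol above the reactant at its lowest located minimum, in electronic energy at B3LYP/def2-SVP//B3LYP-D3(BJ)/def2-SVP in the gas phase. The next level on the same structures yields a barrier that comes to 5.2 kcal/mol above the reactant at its lowest located minimum, in electronic energy at ωB97X-D/def2-SVP//B3LYP-D3(BJ)/def2-SVP in the gas phase. Its partner with another basis set has a barrier that comes to 5.2 kcal/mol above the reactant at its lowest located minimum, in electronic energy at ωB97X-D/def2-TZVP//B3LYP-D3(BJ)/def2-SVP in the gas phase. The remaining level brings a barrier that comes to 3.8 kcal/mol above the reactant at its lowest located minimum, in electronic energy at ωB97M-V/def2-TZVP//B3LYP-D3(BJ)/def2-SVP in the gas phase.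

What lies on the far side of the saddle point? The geometry's own level has a -51.8 kcal/mol reaction energy between the reactant and the product, each at its lowest located minimum, in electronic energy at B3LYP-D3(BJ)/def2-SVP in the gas phase. The single points, in the same order, begin with a -51.0 kcal/mol reaction energy between the reactant and the product, each at its lowest located minimum, in electronic energy at B3LYP/6-31G(d)//B3LYP-D3(BJ)/def2-SVP in the gas phase. Then comes a -49.1 kcal/mol reaction energy between the reactant and the product, each at its lowest located minimum, in electronic energy at B3LYP/def2-SVP//B3LYP-D3(BJ)/def2-SVP in the gas phase. The next entry is a -58.7 kcal/mol reaction energy between the reactant and the product, each at its lowest located minimum, in electronic energy at ωB97X-D/def2-SVP//B3LYP-D3(BJ)/def2-SVP in the gas phase. After it stands a -56.9 kcal/mol reaction energy between the reactant and the product, each at its lowest located minimum, in electronic energy at ωB97X-D/def2-TZVP//B3LYP-D3(BJ)/def2-SVP in the gas phase. The series closes with a -58.5 kcal/mol reaction energy between the reactant and the product, each at its lowest located minimum, in electronic energy at ωB97M-V/def2-TZVP//B3LYP-D3(BJ)/def2-SVP in the gas phase.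

A sceptic still has to ask how far each barrier stands from the one at the geometry's own level. Taking the levels in the same order, going from B3LYP-D3(BJ)/def2-SVP to B3LYP/6-31G(d)//B3LYP-D3(BJ)/def2-SVP, in electronic energy in the gas phase, moves the barrier, counted from the reactant at its lowest located minimum, by 0.5 kcal/mol: the two values count as about the same. For the removal of the dispersion correction alone, going from B3LYP-D3(BJ)/def2-SVP to B3LYP/def2-SVP//B3LYP-D3(BJ)/def2-SVP, in electronic energy in the gas phase, raises the barrier, counted from the reactant at its lowest located minimum, by 1.3 kcal/mol. With the next level, going from B3LYP-D3(BJ)/def2-SVP to ωB97X-D/def2-SVP//B3LYP-D3(BJ)/def2-SVP, in electronic energy in the gas phase, moves the barrier, counted from the reactant at its lowest located minimum, by 0.2 kcal/mol: the two values count as about the same. For its partner, going from B3LYP-D3(BJ)/def2-SVP to ωB97X-D/def2-TZVP//B3LYP-D3(BJ)/def2-SVP, in electronic energy in the gas phase, moves the barrier, counted from the reactant at its lowest located minimum, by 0.2 kcal/mol: the two values count as about the same. Finally, going from B3LYP-D3(BJ)/def2-SVP to ωB97M-V/def2-TZVP//B3LYP-D3(BJ)/def2-SVP, in electronic energy in the gas phase, lowers the barrier, counted from the reactant at its lowest located minimum, by 1.6 kcal/mol.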